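When people quote "the barrier" of a step, which number do they mean, given that one saddle point seems to carry several?

Let us take one step and work through it. Here it is as drawn: `C[N@+:5](c1ccc([N+](=O)[O-])cc1)([CH2:2][C:8]#[CH:1])[O-:4]>>C[N:5](c1ccc([N+](=O)[O-])cc1)[O:4][CH:1]=[C:8]=[CH2:2]`. Nitrogen N5 carries a formal positive charge and four groups: a methyl group, a benzene ring with a nitro group para to the nitrogen, the oxygen O4 with its formal negative charge, and the methylene carbon C2. C2 is joined to the alkyne carbon C8, and C8 to the end carbon C1, which bears one hydrogen. On the right, O4 is still bonded to N5, now neutral, and is also bonded to C1. The bond C1-O4 forms and the bond C2-N5 breaks. C8-C2 rises to a double bond, and C1-C8 goes from a triple bond to a double bond, which leaves C8 in the middle of a chain of three carbons joined by two double bonds.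

As drawn, from left to right, this step is a [2,3] shift of propargylamine N-oxides to O-allenyl hydroxylamines.

Now your question becomes concrete. How high is the climb from the left side to the saddle point? Does that height move when the kind of energy changes, and in which direction? Where does the step end?

We need one reference for all of this: unless the sentence names something else, read every energy as electronic energy at ωB97M-V/def2-TZVP on geometries from B3LYP-D3(BJ)/def2-SVP in the gas phase and every barrier as measured from the reactant at its lowest located minimum. On that footing, the step has a barrier that comes to 21.5 kcal/mol above the reactant at its lowest located minimum, in electronic energy at ωB97M-V/def2-TZVP//B3LYP-D3(BJ)/def2-SVP in the gas phase. With zero-point energy included, the step shows a barrier that comes to 19.9 kcal/mol above the reactant at its lowest located minimum, in electronic energy with zero-point energy at ωB97M-V/def2-TZVP//B3LYP-D3(BJ)/def2-SVP in the gas phase. For that correction by itself, going from electronic energy to electronic energy with zero-point energy at B3LYP-D3(BJ)/def2-SVP in the gas phase lowers the barrier, counted from the reactant at its lowest located minimum, by 1.6 kcal/mol.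

The enthalpy of activation is the enthalpy of the saddle point minus that of the reactant, each being electronic energy plus zero-point and thermal energy. Here the step has a barrier that comes to 19.9 kcal/mol above the reactant at its lowest located minimum, in enthalpy at ωB97M-V/def2-TZVP//B3LYP-D3(BJ)/def2-SVP in the gas phase.

Then we reach free energy, where the step shows a barrier that comes to 19.4 kcal/mol above the reactant at its lowest located minimum, in free energy (harmonic, 1 atm) at ωB97M-V/def2-TZVP//B3LYP-D3(BJ)/def2-SVP in the gas phase. The treatment of low modes is the next choice, and it brings a barrier that comes to 19.7 kcal/mol above the reactant at its lowest located minimum, in free energy (low modes after Grimme, 1 atm) at ωB97M-V/def2-TZVP//B3LYP-D3(BJ)/def2-SVP in the gas phase. The standard state is the remaining choice, and it brings a barrier that comes to 19.4 kcal/mol above the reactant at its lowest located minimum, in free energy (harmonic, 1 M) at ωB97M-V/def2-TZVP//B3LYP-D3(BJ)/def2-SVP in the gas phase. Its counterpart for the low modes is a barrier that comes to 19.7 kcal/mol above the reactant at its lowest located minimum, in free energy (low modes after Grimme, 1 M) at ωB97M-V/def2-TZVP//B3LYP-D3(BJ)/def2-SVP in the gas phase.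

That leaves the end of the step. The calculation gives a reaction energy that comes to -21.6 kcal/mol between the minima at the two ends of the path, in electronic energy at ωB97M-V/def2-TZVP//B3LYP-D3(BJ)/def2-SVP in the gas phase. The step also has a reaction energy that comes to -30.2 kcal/mol between the minima at the two ends of the path, in electronic energy at B3LYP-D3(BJ)/def2-SVP in the gas phase.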